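`CC/[CH:8]=[N+:2](/C)[O-:3].c1cncc([C:9]#[CH:5])c1`

The ring in which the bonds change has five atoms, C8, N2, O3, C5 and C9, and it closes in this reaction: `CC/[CH:8]=[N+:2](/C)[O-:3].c1cncc([C:9]#[CH:5])c1>>CC[C@@H:8]1[N:2](C)[O:3][CH:5]=[C:9]1c1cccnc1`. C8 carries an ethyl group and N2 a methyl group; C9 carries the pyridine ring and C5 a hydrogen. N2 is drawn with a formal positive charge and O3 with a formal negative one, and the product has neither. Two bonds form, C8-C9 and O3-C5. C8-N2 drops to a single bond. C9-C5, drawn triple on the left, stands double on the right. The step drawn here, read from left to right, is a 1,3-dipolar cycloaddition of a nitrone to an alkyne.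

Between these structures lies one saddle point. How high is it, and what becomes of that height when the kind of energy, the level or the medium changes? A height needs a convention: unless something else is named, barriers are counted from the separated molecules and given in electronic energy, in the gas phase, at ωB97M-V/def2-TZVP//B3LYP-D3(BJ)/def2-SVP. From there, the calculation gives a barrier of 13.8 kcal/mol above the separated molecules, in electronic energy at ωB97M-V/def2-TZVP//B3LYP-D3(BJ)/def2-SVP in the gas phase.

What does each further kind of energy make of that saddle point? Zero-point energy brings a barrier of 14.6 kcal/mol above the separated molecules, in electronic energy with zero-point energy at ωB97M-V/def2-TZVP//B3LYP-D3(BJ)/def2-SVP in the gas phase. Enthalpy brings a barrier of 14.3 kcal/mol above the separated molecules, in enthalpy at ωB97M-V/def2-TZVP//B3LYP-D3(BJ)/def2-SVP in the gas phase. The free energy of activation is the difference in Gibbs energy between the saddle point and the separated molecules under a stated temperature and standard state, the quantity that enters a rate expression. The free energy comes out as a barrier of 26.7 kcal/mol above the separated molecules, in free energy (harmonic, 1 atm) at ωB97M-V/def2-TZVP//B3LYP-D3(BJ)/def2-SVP in the gas phase. The treatment of the low modes gives a barrier of 28.0 kcal/mol above the separated molecules, in free energy (low modes after Grimme, 1 atm) at ωB97M-V/def2-TZVP//B3LYP-D3(BJ)/def2-SVP in the gas phase. A change of standard state gives a barrier of 24.8 kcal/mol above the separated molecules, in free energy (harmonic, 1 M) at ωB97M-V/def2-TZVP//B3LYP-D3(BJ)/def2-SVP in the gas phase and a barrier of 26.2 kcal/mol above the separated molecules, in free energy (low modes after Grimme, 1 M) at ωB97M-V/def2-TZVP//B3LYP-D3(BJ)/def2-SVP in the gas phase.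

What happens when the geometries stay and the level changes? With the saddle point and the minima on both sides kept as optimised at B3LYP-D3(BJ)/def2-SVP, the barrier in electronic energy above the separated molecules in the gas phase comes to 9.0 kcal/mol at B3LYP-D3(BJ)/def2-SVP, 16.4 kcal/mol at B3LYP/6-31G(d), 8.0 kcal/mol at B3LYP-D3(BJ)/6-31G(d), 13.7 kcal/mol at B3LYP-D3(BJ)/def2-TZVP and 13.8 kcal/mol at ωB97M-V/def2-TZVP. Each level can also be set against the one that produced the geometries. Set against B3LYP-D3(BJ)/def2-SVP, B3LYP/6-31G(d)//B3LYP-D3(BJ)/def2-SVP raises the barrier, counted from the separated molecules, by 7.4 kcal/mol; both barriers are in electronic energy in the gas phase. Set against B3LYP-D3(BJ)/def2-SVP, B3LYP-D3(BJ)/def2-TZVP//B3LYP-D3(BJ)/def2-SVP raises the barrier, counted from the separated molecules, by 4.7 kcal/mol; both barriers are in electronic energy in the gas phase.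

The last question concerns the medium around the molecules. The barrier, counted from the separated molecules, rises by 3.6 kcal/mol on the way from the gas phase into a conductor-like polarizable continuum model of acetonitrile, at B3LYP-D3(BJ)/def2-SVP, in electronic energy, and the barrier, counted from the separated molecules, rises by 3.0 kcal/mol on the way from the gas phase into the SMD (solvation model based on density) continuum model of acetonitrile, at B3LYP-D3(BJ)/def2-SVP, in electronic energy. A second solvent comes with two models of its own: the barrier, counted from the separated molecules, rises by 1.9 kcal/mol on the way from the gas phase into a conductor-like polarizable continuum model of toluene, at B3LYP-D3(BJ)/def2-SVP, in electronic energy, and the barrier, counted from the separated molecules, rises by 2.0 kcal/mol on the way from the gas phase into the SMD (solvation model based on density) continuum model of toluene, at B3LYP-D3(BJ)/def2-SVP, in electronic energy.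

Where does the step lead? The path shows a reaction energy of -42.4 kcal/mol between the minima at the two ends of the path, in electronic energy at B3LYP-D3(BJ)/def2-SVP in the gas phase. The step ends with a reaction energy of -43.8 kcal/mol between the minima at the two ends of the path, in electronic energy at ωB97M-V/def2-TZVP//B3LYP-D3(BJ)/def2-SVP in the gas phase.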